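A: Here is the structure. `n1(ncc2cc(C(C)(C)C)cc(c2c1=O)F)-c1c(c(ccn1)-c1cn(c([c:5]([NH:2][C:6]([C@H:3]2[C@H](C2)F)=[O:7])[n:4]1)=O)C)CO`

B: Start at the tert-butyl group on the benzene ring, which also bears fluorine and is fused to a pyridazinone. The ring nitrogen of that pyridazinone joins a pyridine, and the neighbouring pyridine carbon carries a hydroxymethyl group. The pyridine then bonds to a pyrazinone, with a methyl group on one ring nitrogen and N4 as the other. Beside N4 sits C5, which bears N2. N2 holds H2 and the acyl carbon C6, and C6 holds O7 and the fluorocyclopropane through C3. The moving part is C6-N2.

A: What kind of motion is that?

B: The motion is a turn about the bond from carbon to nitrogen of an N-aryl amide.

A: What supplied the figures?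

B: The coordinates and energies are those of a neural network potential, OrbMol v2.

A: First comes the blind forecast, made from the drawing alone.

B: The forecaster took C6-N2 for the partial double bond of a secondary amide and traced the barrier mainly to lost overlap between the lone pair on N2 and the carbonyl. It judged the first minimum to be the less usual, strained form, with H2 beside O7 and C5 across from O7, and reckoned that this shortened the climb. It placed the second minimum somewhat lower, with C5 beside O7 and H2 still pointed at the ring carbonyl, although it counted O7 facing the lone pair on N4 as a cost. It reasoned that the electron-poor pyrazinone ring competed for the lone pair on N2, weakening the amide resonance and trimming the barrier further. At the saddle point it pictured N2 pyramidalised yet still donating into the ring, with the contact between H2 and the ring carbonyl largely surviving. It gave the fluorinated cyclopropyl group little weight and imagined the axis stretching toward a single bond between an acyl carbon and nitrogen.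

A: What does the transition state cost?

B: Barriers start from the first minimum, as gas-phase electronic energy, unless said otherwise. The step takes a climb of 9.0 kcal/mol in electronic energy to the saddle point and carries 8.4 kcal/mol as the free energy of activation at 298 K (Grimme's treatment of low modes). The barrier belongs to one starting conformer.

A: How did the forecast's barrier fare?

B: For the barrier in electronic energy the forecast stood at 13.5 kcal/mol, 4.5 kcal/mol too high.

A: How does the end sit against the start?

B: The end lies at 0.1 kcal/mol in electronic energy against the start, which counts as level. The free energy of the step at 298 K comes to -0.7 kcal/mol.

A: Which atoms keep company with O7?

B: The side of O7 is held by H2 in the first minimum and by C5 in the second minimum. In the first minimum the torsion O7-C6-N2-H2 is about 20°, at the transition state 130°, in the second minimum about -175°. At the transition state the dihedral angle O7-C6-N2-C5 comes to -89°; it is about -160° in the first minimum and about -5° in the second minimum.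

A: And the axis itself?

B: C6-N2 is 1.40 Å in the first minimum, 1.44 Å at the saddle point and 1.39 Å in the second minimum. For the axis at the transition state the guess, 1.44 Å, equals what was computed.

A: What happens around N2?

B: The sum of the three bond angles at N2 goes from 360° in the first minimum to about 350° in the transition state and to 360° in the second minimum. The twist about C5-N2 (zero when flat) moves from about 25° through about 15° at the saddle to about 10°.

A: And the other bonds at C6?

B: C6-O7 is 1.20 Å at the saddle, against 1.21 Å in the first minimum and 1.21 Å in the second minimum. At the saddle point C6-C3 comes to 1.49 Å; it is 1.48 Å in the first minimum and 1.50 Å in the second minimum.

A: What did the energy model learn from?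

B: The potential approximates ωB97M-V with def2-TZVPD.

A: Was any other path left unexplored?

B: Only one of the two ways over the top was calculated.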